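The bonds to be made in `FC(F)[C:4]#[N+:5][S-:6].C[CH:3]=[O:1]>>C[C@@H:3]1[C:4](C(F)F)=[N:5][S:6][O:1]1` are C4-C3 and S6-O1. As drawn, from left to right, this step is a 1,3-dipolar cycloaddition of a nitrile sulfide to a carbonyl group. This way round is one of two ways in which these two partners could add; calculation alone does not settle which way such partners take in an experiment. In the nitrile sulfide, C4 carries a difluoromethyl group and is joined by a triple bond to N5, which bears the formal positive charge; N5 is bonded to S6, the terminal atom, which bears the formal negative charge. The carbonyl partner is acetaldehyde, whose C3 carries a methyl group and a hydrogen and is doubly bonded to O1. The new bond C4-C3 joins carbon to carbon, and the new bond S6-O1 joins sulfur to oxygen. C4-N5 drops to a double bond, and C3-O1 drops to a single bond. The product is a neutral five-membered ring of O1, C3, C4, N5 and S6, with no formal charges; C3 is now a stereocentre bearing a methyl group, a hydrogen, O1 and C4. Measured from the separated molecules, the two barriers share one level, B3LYP-D3(BJ)/def2-SVP, which also gave geometries and harmonic frequencies; each gas counts as ideal, 1 atm, 298.15 K; in this class two molecules meet at the saddle point. Three terms lead from the electronic barrier to the free energy of activation: zero-point energy, thermal enthalpy, and minus the temperature times the entropy, each as a change. In free energy the barrier of this step reads 24.2 kcal/mol, in electronic energy 9.8 kcal/mol: they differ by the correction, +14.4 kcal/mol. The entropy term alone comes to +13.8 kcal/mol: at the saddle point two molecules move as one unit, and free motion has turned into vibration. 52 steps of the class are counted: their median correction is +13.8 kcal/mol, and four of five run from +12.3 kcal/mol to +15.1 kcal/mol; this step's correction lies inside that range. With only the electronic barrier of a further step in hand: add 13.8 kcal/mol, keep 1.5 kcal/mol as margin; at least four of five counted steps lay inside. Tried on this step: 9.8 kcal/mol and 13.8 kcal/mol add up to 23.6 kcal/mol; the calculation gives 24.2 kcal/mol: 0.6 kcal/mol off, inside the margin.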